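`CC(=O)[N-:2][N+:5](C)=[CH2:1].C[C:4]#[C:8]C=O`

Two new bonds have to be made here, C1-C4 and N2-C8. In the same step C1-N5 drops to a single bond, and C4-C8 drops from a triple bond to a double bond; neither of these comes apart.

Take the partners as drawn. In `[CH2:1]=[N+:5](C)[N-:2]C(C)=O`, N2 carries the acetyl group and the formal negative charge, N5 carries a methyl group and the formal positive charge, and C1 is a methylene end double-bonded to N5. That gives a chain of three atoms, C1, N5 and N2. In `C[C:4]#[C:8]C=O`, C4 carries a methyl group, C8 carries the formyl group, and the two are joined by the triple bond. Each new bond joins an end of the chain to an end of the triple bond: C1 goes to the carbon with the methyl group, and N2 goes to the carbon with the formyl group.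

The product, `CC(=O)[N:2]1[C:8](C=O)=[C:4](C)[CH2:1][N:5]1C`, has a five-membered ring. In that ring C4 and C8 share a double bond, the formyl group on C8 stands next to N2, and the acetyl group stays on N2. The formal charges of the first partner are gone in the drawn product, and every atom of both partners is still there, so a chemist has no by-product to plan for.

As drawn, from left to right, this step is a 1,3-dipolar cycloaddition of an azomethine imine to an alkyne.

I want answers to three questions from the calculation. How high is the barrier? Where along the path does the transition state lie? And do C1-C4 and N2-C8 change together, or one after the other?

The charges are IAO charges and the bond orders are of Wiberg's kind, in the IAO basis. Barriers are counted from the complex of the two partners; unless something else is named they are given in electronic energy, in the gas phase, at B3LYP-D3(BJ)/def2-SVP.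

The two pairs of atoms to keep an eye on are C1 with C4 and N2 with C8. At 3% of the stretch of the path in which the bonds change the electronic energy at B3LYP-D3(BJ)/def2-SVP in the gas phase is 4.8 kcal/mol above the complex of the two partners, with C1-C4 at 2.57 Å (bond order 0.09), N2-C8 at 2.69 Å (0.05).

Next, look for the top of the climb. The transition state comes at 25% of the stretch of the path in which the bonds change. Judged by how far the bond changes have come, the transition state is early. The climb comes out as a 9.6 kcal/mol barrier in electronic energy above the complex of the two partners at B3LYP-D3(BJ)/def2-SVP in the gas phase. Beside it stands a 13.9 kcal/mol barrier in electronic energy above the complex of the two partners at ωB97M-V/def2-TZVP//B3LYP-D3(BJ)/def2-SVP in the gas phase.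

Now go past that top and look at the same two pairs of atoms again, this time for how much of each new bond is in place.

At 75% of the stretch of the path in which the bonds change the electronic energy at B3LYP-D3(BJ)/def2-SVP in the gas phase is 10.6 kcal/mol below the complex of the two partners, with C1-C4 at 1.56 Å (bond order 0.91), N2-C8 at 1.95 Å (0.62). The point at 75% of that stretch is not the path's end: its energy stands 44.6 kcal/mol above the minimum at the product end of the path. The step carries a reaction energy in electronic energy between the minima at the two ends of the path at B3LYP-D3(BJ)/def2-SVP in the gas phase that comes to -55.2 kcal/mol.

Do the two new bonds change together, or one after the other? Along the path the bonds change in one stage. Along the path C1-C4 changes before N2-C8. Taken on its own, C1-C4 reaches half of its change at 31% of the stretch of the path in which the bonds change. For the other new bond, N2-C8 reaches half of its change at 70% of that stretch.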